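`C[C@@H]1[N:7]([CH3:1])[CH2:8]1`

Student: If I see only the drawn structures of this step, how high a barrier and what kind of transition state can I reason toward, and how does that compare with the calculation?

Let us go through it slowly, beginning with somebody who had nothing but the drawings. The forecaster thought at once that the product should be a poor one. It reasoned that a dipole with separated charges would be costly where nothing surrounds it. It also argued that a double bond inside a three-membered ring should add to the cost. The forecaster concluded that the step would demand a great deal of energy, even with the bond between the two hydrogens counted in its favour. It reasoned further that pulling two hydrogens off two saturated carbons should carry an intrinsic cost of its own, and that this cost would come on top. That was how the forecaster pictured the barrier.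

For the look of the transition state, the forecaster reasoned that a step so costly should have a saddle point like the product side. It expected the pair H1 and H8 to stand only somewhat further apart there than in the finished molecule of hydrogen. The forecaster thought that making the iminium inside the ring would be difficult, so that cleavage at C8 should need a long stretch. It expected C8-H8 to be markedly elongated but not entirely gone.

Now the structures themselves, which anyone can read. The reactant is `C[C@@H]1[N:7]([CH3:1])[CH2:8]1`, a three-membered ring of two carbons and N7, with a methyl group on one ring carbon and the methyl carbon C1 on the nitrogen. H1 sits on C1 and H8 sits on the ring carbon C8. In the products, `C[C@@H]1[N+:7]([CH2-:1])=[CH:8]1` and `[H][H]`, the bond C1-H1 breaks, the bond C8-H8 breaks, and the bond H8-H1 forms. At the saddle point the reacting atoms H1, C1, N7, C8 and H8 form a ring of five atoms.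

Bond orders (Wiberg, IAO basis) and IAO charges are ours, at B3LYP-D3(BJ)/def2-SVP on the geometries of the data set of Grambow, Pattanaik and Green, as is any energy named at that level. The saddle point and the energies at ωB97X-D3/def2-TZVP are that set's own: enthalpies in the gas phase, each side as the set optimised it, the molecules of a side together as one complex. The set checked that the motion of the imaginary mode fits the bonds that change, and it reports no path followed down from the saddle point.

Begin with the new bond between the hydrogens. The optimised saddle point has H8-H1 measuring 0.88 Å at the transition state, and for reference there is H8-H1 measuring 0.75 Å in the products' complex. On that distance, the blind forecast of 0.90 Å for H8-H1 at the transition state is 0.02 Å longer than the calculated value and counts as a hit.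

Next comes the bond at the ring carbon. The reactant shows C8-H8 measuring 1.08 Å in the reactant, whereas the saddle point shows C8-H8 measuring 1.68 Å at the transition state. Here the forecast of 1.60 Å for C8-H8 is 0.08 Å shorter than the calculated value and counts as a hit.

The third bond, at the methyl carbon, can be set beside it: C1-H1 at the transition state, 1.86 Å, is longer than C8-H8, 1.68 Å. In bond order, the bond order of C1-H1 at the transition state, 0.26, and that of C8-H8, 0.30, are about the same. The bond from nitrogen to the methyl carbon is drawn single on both sides, and the calculation finds N7-C1 with a bond order of 1.38 at the transition state.

How far has each bond come at the saddle point? Taking them one by one: H8-H1 has made 67% of its change in bond order, C1-H1 has made 73% of its change in bond order, and C8-H8 has made 69% of its change in bond order. On average the three forming and breaking bonds stand at 70% of their change in bond order. The same picture carries a synchronicity of 0.98 at the transition state, and the vibrational analysis has a single imaginary frequency of 941i cm-1. The blind forecast that the transition state would be late holds: the transition state is late.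

The two hydrogens can also be looked at by charge. In the reactant there is H1 with a charge of 0.14 e in the reactant and H8 with a charge of 0.14 e. At the saddle point there is H1 with a charge of -0.07 e at the transition state and H8 with a charge of 0.00 e.

That leaves the energies. Between the two sides the data set has a 71.6 kcal/mol reaction energy. For the way back it has a reverse barrier above the products' complex that comes to 14.4 kcal/mol. In the forward direction the computed result is an 86.1 kcal/mol barrier above the reactant. As to that height, the blind forecast of 100.0 kcal/mol for the barrier lies 13.9 kcal/mol over the calculated value.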